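The 2-chlorophenyl member: `C[C@@H:1]1[CH:9]=[C:4](c2ccccc2Cl)[CH2:6][C:3]1=[O:7]>>C/[CH:1]=[CH:9]/[C:4](c1ccccc1Cl)=[CH2:6].[C-:3]#[O+:7]`. The formyl member: `C[C@H:1]1[CH:9]=[C:4](C=O)[CH2:6][C:3]1=[O:7]>>C/[CH:1]=[CH:9]/[C:4](C=O)=[CH2:6].[C-:3]#[O+:7]`. Read from left to right, both reactions drawn here are of one class: each is a cheletropic loss of carbon monoxide from a cyclic ketone to a diene.

The one group that differs sits on C4: the 2-chlorophenyl member carries a 2-chlorophenyl ring there, and the formyl member carries a formyl group. Each reactant is a five-membered cyclic ketone with one double bond in the ring. Going round that ring, the carbonyl carbon C3 is bonded to C1, which bears a methyl group. C1 is bonded to C9, C9 is double-bonded to C4, C4 is bonded to the methylene carbon C6, and C6 closes the ring at C3.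

In both reactions two bonds break, C1-C3 and C6-C3, and C3 leaves with O7 as carbon monoxide. C3-O7 rises to a triple bond. C1-C9 and C4-C6 each rise to a double bond, and C9-C4 drops to a single bond. The changed group is bonded to C4, an atom that loses no bond; C4 stands next to C6, which loses its bond to C3. Besides carbon monoxide, each reaction gives an open-chain diene, with C6 as its methylene end, the group on C4, and the methyl group on C1 at the other end.

The level and the medium stay the same throughout: B3LYP-D3(BJ)/def2-SVP, in the gas phase; two barriers that lie 1.0 kcal/mol or less apart count as too close to call; the geometries come from B3LYP-D3(BJ)/def2-SVP for both kinds of energy, the harmonic frequencies from the same level; either member's barrier starts from the reactant at its lowest located minimum; a free energy here means 298.15 K and an ideal gas at 1 atm for every molecule.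

The 2-chlorophenyl member's barrier stands at 52.1 kcal/mol and the formyl member's at 49.6 kcal/mol in electronic energy: the formyl member has the lower one, by 2.5 kcal/mol.

In free energy the barrier is 49.0 kcal/mol for the 2-chlorophenyl member and 46.1 kcal/mol for the formyl member: the two lie 2.9 kcal/mol apart, and the formyl member has the lower barrier.

Between electronic energy and free energy the two barriers move by -3.1 kcal/mol (the 2-chlorophenyl member) and -3.5 kcal/mol (the formyl member): the gap (the formyl member's barrier less the 2-chlorophenyl member's) goes from -2.5 kcal/mol to -2.9 kcal/mol and so moves by 0.4 kcal/mol.

For the 320 pairs counted in this class, which 264 reactions make up, 3.0 kcal/mol is the median size of a barrier's move and 0.3 kcal/mol that of a gap's; eight of ten gaps move by 0.8 kcal/mol or less; the order that is called in electronic energy, in 131 pairs, stands in free energy in 111, is turned round in none and is too close to call in 20; this pair is one of those counted.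

Turning to a further pair of the class, the gap in free energy is usually found within 0.8 kcal/mol of the gap in electronic energy; a barrier by itself moves by 3.0 kcal/mol in the median, at least twice as far as a gap (0.3 kcal/mol); the 0.8 kcal/mol comes from the spread of the gaps' moves and holds nothing of the error of the harmonic treatment.

This pair's gap moves by 0.4 kcal/mol, within the 0.8 kcal/mol that eight of ten keep; the formyl member has the lower barrier in electronic energy and in free energy alike: the order holds.

How often such an estimate holds was counted on some computed cases of the class; for further cases it may hold less often.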